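`[H]/[N:5]=[N:2]/[C:1](C)=[C:7]=O`

Four atoms make up the ring in which the bonds change: C1, N2, N5 and C7. In the reactant `[H]/[N:5]=[N:2]/[C:1](C)=[C:7]=O` they stand as an open chain. C7 is the carbon that carries the oxygen and is double-bonded to C1, C1 bears a methyl group and a single bond to N2, and N2 is double-bonded to N5, which holds the one hydrogen on nitrogen. In the product `C[C:1]1=[N:2][NH:5][C:7]1=O` the same four atoms are the members of a closed ring.

Which bonds have to change for that? N5-C7 forms, and it is the only new bond. Along the chain, C1-C7 drops to a single bond, C1-N2 rises to a double bond, and N2-N5 drops to a single bond. The oxygen stays on C7, the methyl group on C1 and the hydrogen on N5.

That leaves several things open. How high is the climb? Where on the way does the top lie? Does the closure pass through any resting place? How close are N5 and C7 at different points of the way?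

Two conventions are needed to follow the answers. For the energies, barriers are counted from the minimum at the reactant end of the path; unless something else is named they are given in electronic energy, in the gas phase, at B3LYP-D3(BJ)/def2-SVP. For the bonding, by bond order is meant the Wiberg bond order in the IAO basis, by charge the IAO charge.

Is there a resting place between chain and ring? In the calculation, the path runs in one stage.

What is there to look at on the reactant side of the top? The gap between N5 and C7 is the thing to watch, along with the price paid for it: at 26% of the stretch of the path in which the bonds change the electronic energy at B3LYP-D3(BJ)/def2-SVP in the gas phase is 9.8 kcal/mol above the minimum at the reactant end of the path, with N5-C7 at 2.10 Å (bond order 0.30).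

Where does the top lie? The optimised saddle point has the four reacting atoms in a ring of four, and the transition state lies at 44% of the stretch of the path in which the bonds change. How does that count as a position? Here judged by how far the bond changes have come, the transition state is central.

How high is it? The path's own level yields a barrier in electronic energy above the minimum at the reactant end of the path at B3LYP-D3(BJ)/def2-SVP in the gas phase that comes to 12.1 kcal/mol. A single-point energy on the same geometries puts beside it a barrier in electronic energy above the minimum at the reactant end of the path at ωB97M-V/def2-TZVP//B3LYP-D3(BJ)/def2-SVP in the gas phase that comes to 13.8 kcal/mol.

How far along does the new bond reach the midpoint of its own change? The computed bond orders say that N5-C7 is half changed at 52% of the stretch of the path in which the bonds change.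

What remains is the product side of the top. The same two atoms are again the ones to look at, now as neighbours in the closing ring, with the energy read against the open chain: at 78% of the stretch of the path in which the bonds change the electronic energy at B3LYP-D3(BJ)/def2-SVP in the gas phase is 3.2 kcal/mol above the minimum at the reactant end of the path, with N5-C7 at 1.65 Å (bond order 0.80).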